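Question: for the step `n1(Cc2ccccc2)nc(N([C:9](=[O:4])[O:8][C:5](C)(C)[CH3:2])[C@H]2[C@H](O)C(Oc3c2cc(cc3)C#N)(COC)COC)ccc1=O>>O[C@@H]1C(Oc2c(cc(C#N)cc2)[C@H]1N([C:9]([OH:4])=[O:8])c1ccc(=O)n(n1)Cc1ccccc1)(COC)COC.C[C:5](=[CH2:2])C`, how high does the barrier lie, and how long are O4-H2 and O8-C5 in the transition structure?

The forecaster could see the structures and the bonds that change; it could see no number of the calculation. In the reactant, C9 carries the carbonyl oxygen O4 and the oxygen O8, and O8 is bonded to the tertiary carbon C5 of the tert-butyl group. C2 is one methyl carbon of that group and bears H2. As drawn, O4-H2 forms, O8-C5 breaks and C2-H2 breaks. C9-O4 becomes a single bond, while C9-O8 and C5-C2 each rise to a double bond. As drawn, the step is a loss of isobutene from a tert-butyl carbamate.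

The forecaster reasoned that the tertiary carbon C5 would stabilise positive charge well. It expected O8-C5 to stretch far beyond a normal single bond. The forecaster pictured a tight ion pair, with a cation-like tert-butyl fragment on an anion-like carbamate fragment. It expected H2 to lie between C2 and O4 and to be well bonded to O4. The forecaster reasoned that nothing in the gas phase would support this charge separation, and that this should keep the barrier up. It thought the pyridazinone ring on the nitrogen would draw the lone pair away from the carbonyl. That should make the carbamate a better leaving group and O4 a slightly weaker base. The forecaster concluded that the net effect should be a modest lowering of the barrier.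

The neural network potential OrbMol v2 provided energies and geometries. The potential was fitted to ωB97M-V with def2-TZVPD. The electronic energies were corrected by a small network taught on similar steps at the potential's target DFT level. Values are gas-phase electronic energy, measured from the starting minimum. The step has a barrier that comes to 39.5 kcal/mol. The blind forecast of 39.0 kcal/mol for the barrier lies 0.5 kcal/mol under the calculated value. For the products, the calculation yields a 13.1 kcal/mol reaction energy, from the first minimum to the last, with the products still together as one complex. The path started from one initial conformer.

Next comes the geometry, bond by bond. The bond orders are Wiberg's, computed with GFN2-xTB. At C9 the computed structure has C9-O4 with a bond order of 1.36 at the saddle point and C9-O8 with a bond order of 1.48. Between the two alkene carbons stands C5-C2 with a bond order of 1.38. For the methyl carbon and its hydrogen, the geometries give C2-H2 of length 1.09 Å at the path's start and C2-H2 at 1.25 Å in the transition state. The same bond appears as C2-H2 with a bond order of 0.54.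

The bond to the tertiary carbon comes next, with O8-C5 at 1.47 Å at the reactant end of the path. The computed saddle point has O8-C5 with a bond order of 0.15 at the transition state and O8-C5 at 2.27 Å at the transition state. The forecast of 2.35 Å for O8-C5 is 0.08 Å longer than the calculated value.

The new bond to hydrogen remains. The product has an O4-H2 separation of 0.98 Å at the product end. The computed saddle point shows O4-H2 with a bond order of 0.27 at the saddle point and O4-H2 at 1.43 Å at the saddle. The forecast of 1.30 Å for O4-H2 is 0.13 Å shorter than the calculated value. Zero-point energy is left out of the electronic energies, while a hydrogen moves in this step.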